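Two bonds have to be made in `[CH:4]#[N+:9][O-:5].c1ccc(/[CH:1]=[N:8]/C2CC2)cc1>>c1ccc([C@H:1]2[O:5][N:9]=[CH:4][N:8]2C2CC2)cc1`: C4-N8 and O5-C1. No bond is broken outright in the drawing. C4-N9 is drawn triple on the left and double on the right, and N8-C1 drops to a single bond. C1 carries the phenyl ring, N8 the cyclopropyl group and C4 a hydrogen. In `[CH:4]#[N+:9][O-:5]` N9 bears a formal positive charge and O5 a formal negative one; the product bears neither. The product holds a ring of five atoms: C1, O5, N9, C4 and N8. The step drawn here, read from left to right, is a 1,3-dipolar cycloaddition of a nitrile oxide to an imine.

How high is the climb to the saddle point of this step? Which kind of energy stands behind that number, and how far does the number move from one kind to the next? How far does it move when the same geometries go to another level?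

For what comes now, here the level is ωB97M-V/def2-TZVP//B3LYP-D3(BJ)/def2-SVP in the gas phase, energies are told in electronic energy and a barrier is measured from the separated molecules, save where something else is named. The calculation finds a barrier that comes to 13.7 kcal/mol in electronic energy above the separated molecules at ωB97M-V/def2-TZVP//B3LYP-D3(BJ)/def2-SVP in the gas phase. Zero-point energy comes next, for a barrier that comes to 15.0 kcal/mol in electronic energy with zero-point energy above the separated molecules at ωB97M-V/def2-TZVP//B3LYP-D3(BJ)/def2-SVP in the gas phase. Going from electronic energy to electronic energy with zero-point energy at B3LYP-D3(BJ)/def2-SVP in the gas phase raises the barrier, counted from the separated molecules, by 1.3 kcal/mol. Enthalpy then gives a barrier that comes to 14.1 kcal/mol in enthalpy above the separated molecules at ωB97M-V/def2-TZVP//B3LYP-D3(BJ)/def2-SVP in the gas phase. Going from electronic energy to enthalpy at B3LYP-D3(BJ)/def2-SVP in the gas phase moves the barrier, counted from the separated molecules, by 0.4 kcal/mol: the two values count as about the same. The free energy brings a barrier that comes to 26.1 kcal/mol in free energy (harmonic, 1 atm) above the separated molecules at ωB97M-V/def2-TZVP//B3LYP-D3(BJ)/def2-SVP in the gas phase. Going from electronic energy to free energy (harmonic, 1 atm) at B3LYP-D3(BJ)/def2-SVP in the gas phase raises the barrier, counted from the separated molecules, by 12.4 kcal/mol. The treatment of low modes after Grimme gives each vibration an entropy between that of a harmonic oscillator and that of a free rotor, closer to the rotor the softer the vibration, while zero-point energy and enthalpy stay harmonic. With that treatment the step has a barrier that comes to 26.6 kcal/mol in free energy (low modes after Grimme, 1 atm) above the separated molecules at ωB97M-V/def2-TZVP//B3LYP-D3(BJ)/def2-SVP in the gas phase. The standard state is the last choice. In the harmonic treatment the step then has a barrier that comes to 24.2 kcal/mol in free energy (harmonic, 1 M) above the separated molecules at ωB97M-V/def2-TZVP//B3LYP-D3(BJ)/def2-SVP in the gas phase. With low modes after Grimme it has a barrier that comes to 24.7 kcal/mol in free energy (low modes after Grimme, 1 M) above the separated molecules at ωB97M-V/def2-TZVP//B3LYP-D3(BJ)/def2-SVP in the gas phase.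

The geometries now stay fixed and only the energy is taken anew. With the saddle point and the minima on both sides kept as optimised at B3LYP-D3(BJ)/def2-SVP, the barrier in electronic energy above the separated molecules in the gas phase comes to 10.3 kcal/mol at B3LYP-D3(BJ)/def2-SVP, 14.0 kcal/mol at M06-2X/6-311+G(d,p), 15.8 kcal/mol at ωB97X-D/def2-TZVP and 13.7 kcal/mol at ωB97M-V/def2-TZVP. Against the geometry's own level, going from B3LYP-D3(BJ)/def2-SVP to M06-2X/6-311+G(d,p)//B3LYP-D3(BJ)/def2-SVP, in electronic energy in the gas phase, raises the barrier, counted from the separated molecules, by 3.7 kcal/mol. Likewise, going from B3LYP-D3(BJ)/def2-SVP to ωB97X-D/def2-TZVP//B3LYP-D3(BJ)/def2-SVP, in electronic energy in the gas phase, raises the barrier, counted from the separated molecules, by 5.5 kcal/mol.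

Where does the step lead? The ring closure carries a reaction energy of -29.7 kcal/mol in electronic energy between the minima at the two ends of the path at B3LYP-D3(BJ)/def2-SVP in the gas phase. The step ends on a reaction energy of -37.7 kcal/mol in electronic energy between the minima at the two ends of the path at ωB97M-V/def2-TZVP//B3LYP-D3(BJ)/def2-SVP in the gas phase.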